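Which groups sit on the reacting atoms, as drawn? The reaction is `[Cl:7][C:5][Cl:1].Fc1c(F)c(F)c([C:6]#[C:2]c2ccccc2)c(F)c1F>>Fc1c(F)c(F)c([C:6]2=[C:2](c3ccccc3)[C@:5]2([Cl:7])[Cl:1])c(F)c1F`. As drawn, from left to right, this step is an addition of a singlet carbene to an alkyne (a cyclopropene forms).

What does the carbene carbon carry? C5 is bonded to Cl7 and Cl1 and to nothing else. The carbene is dichlorocarbene: C5 bears no hydrogen and no carbon substituent, and no atom is drawn with a formal charge.

What stands on the triple bond? C6 and C2 are the two alkyne carbons, and neither bears a hydrogen. C6 holds a pentafluorophenyl ring, a benzene ring with fluorine on all five remaining positions, so both ring carbons next to the point of attachment bear fluorine. C2 holds a plain phenyl ring with no substituent. The two ends of the alkyne therefore carry different aryl groups.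

Which bonds change? Two bonds form, C5-C6 and C5-C2, and both run from the carbene carbon to an alkyne carbon. C6-C2 drops to a double bond. No bond breaks. Both carbon-chlorine bonds are drawn single on each side of the arrow, and the two aryl rings are drawn the same on each side.

What is new in the product? The product holds a three-membered ring, a cyclopropene. Its ring atoms are C5, C6 and C2, with the double bond between C6 and C2. C5 now bears both chlorines and two ring bonds, while the pentafluorophenyl ring stays on C6 and the phenyl ring on C2.

Gas phase, electronic energies, barriers from the complex of the two partners; the geometries come from B3LYP-D3(BJ)/def2-SVP. Counted from the separated molecules this step's barrier at B3LYP-D3(BJ)/def2-SVP is negative, -5.3 kcal/mol: the two first bind to a complex 7.2 kcal/mol below them, and the saddle point still lies below where they started; so the barriers here count from that complex. Keep basis-set superposition in mind: with a double-zeta basis, partners that sit close use each other's basis functions, so the complex and the saddle point both come out a few kcal/mol too low relative to the separated molecules.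

This step's barrier reads 1.9 kcal/mol at B3LYP-D3(BJ)/def2-SVP and 4.3 kcal/mol at ωB97M-V/def2-TZVP, a move by +2.4 kcal/mol. Eight of ten of the 111 steps of its class computed alike show a move between +2.4 kcal/mol and +5.5 kcal/mol, with a median of +3.5 kcal/mol: this step lies at the lower edge of that span. What to allow for on a next step of this class computed alike: 2.0 kcal/mol around the barrier at B3LYP-D3(BJ)/def2-SVP with the class's median added, as in eight of ten or more of these steps. For this step the sum is 5.4 kcal/mol and the barrier at ωB97M-V/def2-TZVP 4.3 kcal/mol: 1.1 kcal/mol apart, within the allowance; without the median added the miss is 2.4 kcal/mol; this step is itself among the 111 steps counted.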